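`O[c:12]1[cH:4][cH:3][c:11]([O:1][CH2:9][CH:7]=[CH2:5])[cH:6][cH:10]1`

Two bonds define this step: C3-C5 forms and O1-C9 breaks. In the reactant `O[c:12]1[cH:4][cH:3][c:11]([O:1][CH2:9][CH:7]=[CH2:5])[cH:6][cH:10]1` the allyl group hangs on the ether oxygen O1 through C9, with C7 joining C9 to the terminal methylene carbon C5. C3 is the ring carbon next to C11, the carbon that carries O1. In the product `O[C:12]1=[CH:4][C@H:3]([CH2:5][CH:7]=[CH2:9])[C:11](=[O:1])[CH:6]=[CH:10]1` the allyl chain is attached to C3 through C5, and the double bond of the chain now lies between C7 and C9. As drawn, C11-O1 rises to a double bond and C9-C7 rises to a double bond, while C7-C5 drops to a single bond. The six-membered carbocycle is redrawn as a cyclohexadienone that keeps its hydroxyl group on C12.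

At the saddle point the atoms O1, C9, C7, C5, C3 and C11 form a six-membered ring of chair shape. Bond changes also lie outside that ring, among them C4-C12 and C10-C6. The saddle point and the minima on both sides were optimised at B3LYP-D3(BJ)/def2-SVP; every other level enters as a single point on those geometries. How high is the barrier, what does the step cost overall, and how far do these quantities depend on the level that is named?

A convention is needed before any energy: unless something else is named, an energy here is an electronic energy at B3LYP-D3(BJ)/def2-SVP in the gas phase, and a barrier is counted from the reactant at its lowest located minimum. At the level of the geometries, the optimised structures yield a barrier in electronic energy above the reactant at its lowest located minimum at B3LYP-D3(BJ)/def2-SVP in the gas phase that comes to 32.7 kcal/mol. The product side corresponds to a reaction energy of 9.8 kcal/mol in electronic energy between the separate, relaxed molecules of the two sides at B3LYP-D3(BJ)/def2-SVP in the gas phase.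

The other basis set with the same functional comes next, where the single points give a barrier in electronic energy above the reactant at its lowest located minimum at B3LYP-D3(BJ)/6-31G(d)//B3LYP-D3(BJ)/def2-SVP in the gas phase that comes to 31.0 kcal/mol. Against the reference, in electronic energy in the gas phase, the change from B3LYP-D3(BJ)/def2-SVP to B3LYP-D3(BJ)/6-31G(d)//B3LYP-D3(BJ)/def2-SVP lowers the barrier, counted from the reactant at its lowest located minimum, by 1.7 kcal/mol. The accompanying result for the whole step is a reaction energy of 9.0 kcal/mol in electronic energy between the separate, relaxed molecules of the two sides at B3LYP-D3(BJ)/6-31G(d)//B3LYP-D3(BJ)/def2-SVP in the gas phase.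

With the basis set of the geometries kept and another functional taken, one obtains a barrier in electronic energy above the reactant at its lowest located minimum at PBE0-D3(BJ)/def2-SVP//B3LYP-D3(BJ)/def2-SVP in the gas phase that comes to 35.9 kcal/mol. Here in electronic energy in the gas phase, the change from B3LYP-D3(BJ)/def2-SVP to PBE0-D3(BJ)/def2-SVP//B3LYP-D3(BJ)/def2-SVP raises the barrier, counted from the reactant at its lowest located minimum, by 3.2 kcal/mol.

Two levels remain. The calculation finds a barrier in electronic energy above the reactant at its lowest located minimum at M06-2X/6-311+G(d,p)//B3LYP-D3(BJ)/def2-SVP in the gas phase that comes to 38.6 kcal/mol, and in electronic energy in the gas phase, the change from B3LYP-D3(BJ)/def2-SVP to M06-2X/6-311+G(d,p)//B3LYP-D3(BJ)/def2-SVP raises the barrier, counted from the reactant at its lowest located minimum, by 5.9 kcal/mol. For the remaining level the result is a barrier in electronic energy above the reactant at its lowest located minimum at ωB97X-D/6-311+G(d,p)//B3LYP-D3(BJ)/def2-SVP in the gas phase that comes to 37.5 kcal/mol. For this case in electronic energy in the gas phase, the change from B3LYP-D3(BJ)/def2-SVP to ωB97X-D/6-311+G(d,p)//B3LYP-D3(BJ)/def2-SVP raises the barrier, counted from the reactant at its lowest located minimum, by 4.7 kcal/mol. Its value for the step as a whole is a reaction energy of 6.4 kcal/mol in electronic energy between the separate, relaxed molecules of the two sides at ωB97X-D/6-311+G(d,p)//B3LYP-D3(BJ)/def2-SVP in the gas phase.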